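On the board we have `[O-:5][c:6]1nc(nc2c1CCNCC2)Cc1ccccc1.c1cc(ccc1F)[CH2:7][Br:1]>>n1c(Cc2ccccc2)n[c:6]([O:5][CH2:7]c2ccc(cc2)F)c2CCNCCc12.[Br-:1]`. On seeing these structures the forecaster thought of the anionic oxygen O5 attacking C7 from the back side, with bromide leaving as the oxygen-carbon bond forms. The drawing shows a substitution of halide by an aryloxide. Let us read the drawing together. We call the anion on the left the substrate, and it carries its negative charge on O5, which is bonded to C6. The partner is the fluorobenzyl bromide, with bromine on the methylene carbon C7. Between the two sides O5-C7 forms and C7-Br1 breaks, and bromide stands alone among the products.

How reactive are these partners? The forecaster reasoned that the charge on O5 would spread into the ring nitrogens. That spread should leave the oxygen less basic and less reactive than a simple phenoxide. The forecaster judged the benzyl bromide a good electrophile. Its ring should conjugate with the orbital developing at C7, and bromide should be an excellent leaving group. The forecaster weighed these two sides against each other and concluded that the barrier should lie above those of strongly basic anions. For the transition state the forecaster pictured a carbon-bromine bond stretched beyond its normal length. The forming oxygen-carbon bond should be long compared with the one in the product ether.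

Now we turn to the calculation. The energies and structures were produced by a neural network potential, OrbMol v2. Energies are gas-phase electronic energy, measured from the complex of both partners, except where stated. How high is the climb? We write down a barrier that comes to 13.3 kcal/mol. The blind guess of 12.0 kcal/mol for the barrier came out 1.3 kcal/mol too low. One starting conformer lies behind the barrier.

Next we ask about the bonds at the saddle point. The charges and the Wiberg bond orders stem from GFN2-xTB. The transition state carries an O5-C7 bond order of 0.28 in the transition structure, beside a C7-Br1 bond order of 0.50 and an O5-C6 bond order of 1.40. The substrate has given up charge at the transition state, and the fluorobenzyl bromide has taken up charge at the transition state.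

Now the distances, bond by bond. In the product we find O5-C7 measuring 1.45 Å in the path's last minimum. The saddle point shows O5-C7 at 2.09 Å in the transition structure. The forecast of 2.02 Å for O5-C7 lay 0.07 Å too short. We move along the board to the bond that breaks. In the reactants we read C7-Br1 at 1.98 Å at the path's start. The saddle point has C7-Br1 measuring 2.45 Å at the saddle. The guess of 2.35 Å for C7-Br1 lay 0.10 Å too short. The potential was fitted to ωB97M-V/def2-TZVPD.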